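In `CC(=O)[N-:6][N+:7](C)=[CH2:9]` an acetyl group sits on N6, the atom with the formal negative charge, and a methyl group sits on the neighbouring N7, the atom with the formal positive charge. N7 is double-bonded to C9, a methylene carbon with two hydrogens and no further substituent. The atoms N6, N7 and C9 form a chain, with the reacting ends at N6 and C9. In `OC[C:5]#[CH:8]` the triple bond lies between C5 and C8: C8 is the terminal carbon and bears one hydrogen, while C5 bears a hydroxymethyl group. The two molecules join end to end. Two bonds form: C9-C8 links the methylene carbon to the terminal alkyne carbon, and N6-C5 links the acetyl-bearing nitrogen to the substituted alkyne carbon. C9-N7 drops to a single bond, and C8-C5 drops to a double bond. The product `CC(=O)[N:6]1[N:7](C)[CH2:9][CH:8]=[C:5]1CO` contains a new five-membered ring, and both formal charges are gone from it. In that ring, C9 is a methylene carbon, and C5 and C8 are the two carbons of the double bond.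

42 reactions that we have computed ourselves make up a card (the numbers of one class's reactions, counted together) of this reaction's class: each is, as drawn, a 1,3-dipolar cycloaddition of an azomethine imine to an alkyne; all of them pair an azomethine imine with a terminal alkyne; where a reaction has more than one path, the card counts the one that bonds the substituted carbon of the alkyne to the nitrogen end of the dipole. At ωB97M-V/def2-TZVP//B3LYP-D3(BJ)/def2-SVP in the gas phase, all energies are electronic; a barrier counts from the separated molecules. On the card the middle eight tenths of the barriers run from 4.4 kcal/mol to 13.3 kcal/mol, around a median of 9.9 kcal/mol. The card checks itself: one member is left out and estimated by the median of the rest, and so each in turn; the mean miss is 2.7 kcal/mol, and for 43% of the members the estimate comes within two kcal/mol. The card's estimate for this reaction, made without it, comes to 10.0 kcal/mol. 9.2 kcal/mol is the barrier from this reaction's own calculation. This reaction's barrier falls inside the span of eight of ten of the card's barriers. Estimate and calculation lie 0.8 kcal/mol apart, the estimate too high; on the mean the card errs by 2.7 kcal/mol, so this miss is the smaller. At the saddle point, C9-C8 measures 2.05 Å to 2.28 Å in eight of ten of the card's reactions, 2.15 Å by the card's estimate and 2.31 Å in the calculation; N6-C5 measures 2.39 Å to 2.62 Å in eight of ten of the card's reactions, 2.50 Å by the card's estimate and 2.43 Å in the calculation.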